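Student: How high is the barrier when `C[C:7](=[O:6])C[C@@H:9](C)[C:2](N)=O` rearranges to `C[C@@H]1C[C@@]1(C)OC(N)=O`, and what does the transition state look like?

Tutor: Let us begin where a forecaster began who had only the drawings and no number. The forecaster thought of a carbamoyl group moving from carbon to oxygen while a three-membered ring closes. The forecaster reasoned that the ketone gives up its double bond and gets a small ring in return, so the step should cost energy. On the strength of that it expected a transition state lying late on the path. The forecaster argued that the amino group on C2 would make that carbon a poor partner for the ketone oxygen. It thought that four atoms would have to be kept in an awkward arrangement, and it expected a very high barrier for a shift of this kind. For the two new bonds it guessed that C2-O6 would be substantially advanced at the saddle point, and that C9-C7 would trail it a little and be the longer of the two.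

Now read the labelled reaction yourself: `C[C:7](C[C@@H:9](C)[C:2](N)=O)=[O:6]>>C[C@@:7]1([O:6][C:2](N)=O)C[C@H:9]1C`. The ketone oxygen O6 is joined to C7. The carbon C9 carries a methyl group and the amide carbon C2. In the product, O6 is bonded to C2, and C9 is bonded to C7, with the methylene carbon completing a ring of three carbons. So C9-C7 forms, C2-O6 forms, and C9-C2 breaks. C7-O6 drops to a single bond. At the saddle point the reacting atoms C9, C7, O6 and C2 make a ring of four atoms. As to the course of the path, the path has a single stage.

Take the geometry next, bond by bond. For the ring-closing bond the optimised saddle point has C9-C7 measuring 1.86 Å at the transition state, on its way to C9-C7 measuring 1.50 Å at the product end of the path. On this distance, the blind forecast of 2.05 Å for C9-C7 at the transition state was 0.19 Å too long. The carbon-oxygen contact comes next, with C2-O6 measuring 1.75 Å, against C2-O6 measuring 1.36 Å at the product end of the path. The blind forecast of 1.90 Å for C2-O6 at the transition state was 0.15 Å too long, which counts as a hit. The bond that is given up appears with C9-C2 measuring 1.54 Å at the reactant end of the path and then with C9-C2 measuring 2.04 Å at the transition state.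

Lengths tell only part of it, and bond orders tell how much bonding is there. A word on definitions: the bond orders are of Wiberg's kind, in the IAO basis and the charges are IAO charges, at B3LYP-D3(BJ)/def2-SVP. For the two new bonds, the bond order of C9-C7 at the transition state, 0.41, and that of C2-O6, 0.44, are about the same. The departing bond keeps a bond order of 0.39 for C9-C2 at the transition state, and the former carbonyl bond shows a bond order of 1.14 for C7-O6. Expressed as progress, C9-C7 stands at 42% of its change in bond order, and C2-O6 stands at 43% of its change in bond order. For the breaking bond, C9-C2 stands at 58% of its change in bond order. Over all of them, the three forming and breaking bonds have made 48% of their change in bond order on average. Where the saddle point lies on the path is then your question, and the blind forecast that the transition state would be late does not hold: this is a central transition state.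

The charges can be followed atom by atom. O6 carries a charge of -0.40 e on O6 at the reactant end of the path and a charge of -0.53 e on O6 at the transition state. C2 carries a charge of 0.43 e on C2 at the reactant end of the path and a charge of 0.53 e on C2 at the transition state.

Only now do we need energies, and the convention comes with them: energies are given in electronic energy at M06-2X/def2-TZVP//B3LYP-D3(BJ)/def2-SVP in the gas phase, unless something else is named, and a barrier is counted from the minimum at the reactant end of the path. Between the two ends the calculation finds a 10.1 kcal/mol reaction energy in electronic energy between the minima at the two ends of the path at M06-2X/def2-TZVP//B3LYP-D3(BJ)/def2-SVP in the gas phase. The climb to the saddle point comes out as a barrier of 85.8 kcal/mol in electronic energy above the minimum at the reactant end of the path at M06-2X/def2-TZVP//B3LYP-D3(BJ)/def2-SVP in the gas phase. Regarding that height, the blind forecast of 65.0 kcal/mol for the barrier in electronic energy above the minimum at the reactant end of the path at M06-2X/def2-TZVP//B3LYP-D3(BJ)/def2-SVP in the gas phase was 20.8 kcal/mol too low.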